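`c1ccc([CH2:5][CH:4]2[CH2:2][CH2:3][N:1]([C:6](CCc3c[nH]c4ccccc34)=[O:8])[CH2:9][CH2:7]2)cc1`

Across this step every bond stays as drawn: the benzyl group C5 remains on C4, the acyl group through C6 remains on N1, and the indole at the far end of that chain stays attached to it. Here is the molecule: `c1ccc([CH2:5][CH:4]2[CH2:2][CH2:3][N:1]([C:6](CCc3c[nH]c4ccccc34)=[O:8])[CH2:9][CH2:7]2)cc1`. The step is a piperidine ring passing out of its chair. The atoms to watch run C9-C7-C4-C2-C3-N1, and together they make up the whole ring. C5 on C4 is axial in the starting chair. Whether this chair is the lower of the two was not computed. A neural network potential named OrbMol v2 gave structures and energies. A forecast was written from the drawing and the motion alone.

The forecaster started from the benzyl group, reasoning that C5 and its phenyl ring pressed against the axial hydrogens on C3 and C9 and held the start above the other chair. Leaving the chair, it judged, would give back part of that strain, as the pseudo-axial site of a twist form was less crowded, and it placed both the barrier and the end energy below those of a plain carbon ring. It then turned to N1, reasoning that an amide nitrogen conjugated with C6 and O8 held the ring nearly flat at that corner. The transition state could put its flat stretch beside the amide, it thought, which paid part of the usual eclipsing cost in advance and took the barrier down further. It saw little change in the strain between the amide and C3 and C9, and it treated the long acyl chain bearing the indole as a spectator unless it folded over the ring. Last, it allowed that attractive contact between the phenyl group and the ring beneath could steady the start a little and offset part of these savings.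

The potential imitates ωB97M-V/def2-TZVPD. The two minima are a chair and a boat-like form. The zero is the starting form, with gas-phase electronic energy. The climb out of the chair takes a barrier of 7.1 kcal/mol. One starting conformer stands behind the barrier. The forecast of 8.5 kcal/mol for the barrier was 1.4 kcal/mol too high. The end lies 4.4 kcal/mol above the start. For end minus start the guess came to 3.0 kcal/mol, 1.4 kcal/mol too low. The boat-like form then faces a barrier of 2.7 kcal/mol for the way back.

The ring itself tells the story of the step. The total pucker of the ring moves from 0.55 Å through 0.60 Å in the transition structure to 0.74 Å. The amide corner is the part to check against the forecast's argument about the nitrogen. The total of the bond angles around N1 goes from about 360° in the chair to 359° in the transition structure and to about 360° in the boat-like form. The departure from flat about C6-N1 is about 0° in the transition state. Other ways out of this chair, and the other chair, were not computed.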